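One bond has to be made and one broken in the step `C/[C:4](O)=[C:2](/C)[NH:3][CH:7]=O>>[H]/[N:3]=[C:2](/C)[C:4](C)(O)[CH:7]=O`: C4-C7 forms and N3-C7 breaks. A class means here the same pattern of bonds that form, break or change their order, between the same elements; its members are steps of two public data sets, computed anew. The reactant is an enol and a formamide in one molecule. Its carbon-carbon double bond joins C4 and C2. C4 bears a methyl group and a hydroxyl group; C2 bears a second methyl group and N3. N3 carries one hydrogen and is bonded to C7, the carbon of a formyl group, which holds its own hydrogen and a double bond to oxygen. The four atoms C4, C2, N3 and C7 form an open chain in the reactant, where C4 and C7 are linked through C2 and N3. The two methyl groups, the hydroxyl group and the formyl oxygen stay on the atoms that bear them, and they carry no labels. The hydrogen on N3 and the hydrogen on C7 stay in place as well. At the transition state the reacting atoms C4, C2, N3 and C7 form a ring of four atoms. In this one step C7 passes from N3 to C4 and takes its hydrogen and its oxygen with it. N3-C2 rises to a double bond, and C4-C2 drops to a single bond. The product `[H]/[N:3]=[C:2](/C)[C:4](C)(O)[CH:7]=O` is an imine and an aldehyde: N3 now bears its hydrogen and a double bond to C2, and C4 now bears the formyl group beside its methyl and hydroxyl groups. Both barriers are electronic energies in the gas phase, counted from the minimum at the reactant end of the path, on geometries from B3LYP-D3(BJ)/def2-SVP. At M06-2X/def2-TZVP this step's barrier is 67.8 kcal/mol, at ωB97M-V/def2-TZVP 67.8 kcal/mol: a move by 0.0 kcal/mol. In its class, 196 steps computed alike, the same change comes to -1.6 kcal/mol in the median and to between -2.2 kcal/mol and 0.0 kcal/mol in eight of ten: this step lies at the upper edge of that span. For a next step of this class computed alike: add the class's median to the barrier at M06-2X/def2-TZVP and allow for 1.6 kcal/mol: in eight of ten or more of these steps the sum lay that near the barrier at ωB97M-V/def2-TZVP. On this step itself 67.8 kcal/mol with the median added gives 66.2 kcal/mol, 1.6 kcal/mol from the 67.8 kcal/mol at ωB97M-V/def2-TZVP: within that allowance; with nothing added the two barriers lie 0.0 kcal/mol apart; this step is itself among the 196 steps counted.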